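Notes to self on this step: `N#Cc1ccc([C:2]2=[C:1](Cl)[C:7](=[O:4])[C:9](=[O:3])[O:6]2)cc1>>N#Cc1ccc([C:2]([C:1](Cl)=[C:7]=[O:4])=[O:6])cc1.[C-:9]#[O+:3]`.

The forecaster pictured electrons flowing around the ring as C9 left with its oxygen O3. It reasoned that O6 would push into C2 once O6-C9 let go, and it expected that cleavage to matter most at the saddle point.

Now the drawing itself, so that I can follow the atoms. The ring has five members: O6, C2, C1, C7 and C9. C2 carries the aryl ring with its cyano group, C1 carries the chlorine, and C2 and C1 share the ring double bond. C7 and C9 are neighbouring carbonyl carbons, with O4 on C7 and O3 on C9. On the right of the arrow, C2 is a ketone carbon bearing O6 and the aryl ring. C1 still has its chlorine and now sits between that ketone carbon and C7, which keeps O4. C9 and O3 have left as a separate molecule. Two bonds break as drawn, O6-C9 and C9-C7. O6-C2 rises to a double bond, C1-C2 drops to a single bond, C7-C1 rises to a double bond and C9-O3 rises to a triple bond.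

The step drawn here, read from left to right, is a loss of carbon monoxide from a furan-2,3-dione to an alpha-oxoketene.

Back to the forecaster's reasoning, for the three things it committed to. C9-C7 was thought to be weak already in the reactant. The forecaster expected O6-C9 to be stretched somewhat further than C9-C7 at the saddle point. The forecaster thought that the aryl ring and the chlorine would both help the step along, and it reasoned that the stable leaving fragment would help too. The forecaster judged the barrier from a ring that would survive handling and fragment on gentle heating. The forecaster concluded that the transition state should sit roughly midway between reactant and products.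

Now the calculation, starting with the geometry around the ring oxygen. The optimised structures have O6-C9 at 1.39 Å at the reactant end of the path and O6-C9 at 2.17 Å at the transition state. The forecast of 2.08 Å for O6-C9 came out 0.09 Å too short, which counts as a hit.

On the other side of C9, the computed path has C9-C7 at 1.55 Å at the reactant end of the path and C9-C7 at 2.13 Å at the transition state. The forecast of 1.98 Å for C9-C7 came out 0.15 Å too short, which counts as a hit.

Next, the bonding at the saddle point. By bond order is meant the Wiberg bond order in the IAO basis, by charge the IAO charge, at B3LYP-D3(BJ)/def2-SVP. The departing carbon is held by O6-C9 with a bond order of 0.19 at the transition state and C9-C7 with a bond order of 0.31. The neighbouring bonds carry O6-C2 with a bond order of 1.62, C7-C1 with a bond order of 1.42 and C9-O3 with a bond order of 2.43. Next to them stand C1-C2 with a bond order of 1.15 and C7-O4 with a bond order of 1.99.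

Charges go beside their reactant values. For the ring oxygen there is a charge of -0.31 e on O6 at the reactant end of the path and a charge of -0.41 e on O6 at the transition state. For the departing carbon there is a charge of 0.47 e on C9 at the reactant end of the path and a charge of 0.26 e on C9 at the transition state. For the ketone carbon there is a charge of 0.29 e on C7 at the reactant end of the path and a charge of 0.43 e on C7 at the transition state.

How far along is the saddle point, then? The path runs in two stages through a single transition state, with no minimum between them. Along the path O6-C9 changes before C9-C7. O6-C9 has made 82% of its change in bond order at the transition state, and C9-C7 has made 65% of its change in bond order. On average the two breaking bonds stand at 73% of their change in bond order. The blind forecast that the transition state would be central does not hold: this is a late transition state.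

Energies come last. Unless something else is named, barriers are counted from the minimum at the reactant end of the path and given in free energy (harmonic, 1 atm), in the gas phase, at PBE0-D3(BJ)/def2-TZVP//B3LYP-D3(BJ)/def2-SVP. The step as a whole costs a reaction energy of 21.1 kcal/mol at PBE0-D3(BJ)/def2-TZVP//B3LYP-D3(BJ)/def2-SVP in the gas phase, in free energy (harmonic, 1 atm), between the minima at the two ends of the path. The climb to the saddle point comes out as a 34.3 kcal/mol barrier at PBE0-D3(BJ)/def2-TZVP//B3LYP-D3(BJ)/def2-SVP in the gas phase, in free energy (harmonic, 1 atm), above the minimum at the reactant end of the path. The blind forecast of 30.0 kcal/mol for the barrier in free energy (harmonic, 1 atm) above the minimum at the reactant end of the path at PBE0-D3(BJ)/def2-TZVP//B3LYP-D3(BJ)/def2-SVP in the gas phase came out 4.3 kcal/mol too low. For steps of this kind the more reliable ωB97M-V/def2-TZVP puts the reaction energy about 11 kcal/mol lower than PBE0-D3(BJ)/def2-TZVP does, which would make it about +10 kcal/mol in free energy for this step. For steps of this kind ωB97M-V/def2-TZVP puts the barrier about 5 kcal/mol lower than PBE0-D3(BJ)/def2-TZVP does.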